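What happens, bond by bond, in `C[CH:6]=[N+:1]=[N-:7].COC[C:8](C)=[S:2]>>COC[C@:8]1(C)[N:7]=[N:1][C@@H:6](C)[S:2]1`, and what do its computed numbers look like?

Two bonds have to be made, C6-S2 and N7-C8, and two drawn double bonds have to give way: S2-C8 drops to a single bond, and C6-N1 drops to a single bond. As drawn, from left to right, this step is a 1,3-dipolar cycloaddition of a diazo compound to a thiocarbonyl group. Take the left side of the arrow first. The diazo compound is diazoethane, a chain of C6, N1 and N7. C6 carries a methyl group and one hydrogen, N1 bears the formal positive charge, and N7, at the end of the chain, bears the formal negative charge. The thiocarbonyl partner is a thioketone. Its carbon, C8, carries a methyl group and a methoxymethyl group, and its sulfur, S2, is bonded to C8 alone. Now the right side of the arrow. One neutral molecule stands there, the one-to-one adduct of the two partners, with no formal charges left on any atom. Its ring has five atoms, one sulfur, two nitrogens and two carbons. In ring order these are S2, C6, N1, N7 and C8. C6 and C8 are both stereocentres in the product as drawn, and the drawing specifies a configuration at each.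

The two levels differ in how the energy is computed, not in the structures: the geometries are those of B3LYP-D3(BJ)/def2-SVP; the energies are electronic, in the gas phase; reaction energies are differences between the separate, relaxed molecules of the two sides. This step's reaction energy reads -36.0 kcal/mol at M06-2X/def2-TZVP and -39.2 kcal/mol at ωB97M-V/def2-TZVP: a shift of -3.2 kcal/mol. Over 71 counted steps of this class, the median shift is -3.3 kcal/mol, with eight of ten between -4.0 kcal/mol and -2.6 kcal/mol; this step, one of those counted, lies inside that span. Given a further step of the class, the class's rule gives that step's reaction energy at ωB97M-V/def2-TZVP as the one at M06-2X/def2-TZVP less 3.3 kcal/mol, with a margin of 0.7 kcal/mol, that span's farthest reach from its median; the margin is on the shift between the two levels alone, not on how accurate either level is. This step by the rule: -36.0 kcal/mol less 3.3 kcal/mol comes to -39.3 kcal/mol, where ωB97M-V/def2-TZVP gives -39.2 kcal/mol; the difference, 0.1 kcal/mol, is inside the margin.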